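`COC(=O)C[N+:6](=[CH2:4])[O-:8].C1C[CH:9]=[CH:5]O1`

The bonds I have to make are C4-C9 and O8-C5, in `COC(=O)C[N+:6](=[CH2:4])[O-:8].C1C[CH:9]=[CH:5]O1>>COC(=O)C[N:6]1[CH2:4][C@H:9]2CCO[C@H:5]2[O:8]1`. As drawn, from left to right, this step is a 1,3-dipolar cycloaddition of a nitrone to an alkene. I read the partners one at a time. The nitrone is `COC(=O)C[N+:6](=[CH2:4])[O-:8]`. N6 carries a formal plus charge and O8 a formal minus charge. N6 is double-bonded to the methylene carbon C4 and single-bonded to O8. Its third substituent is a methylene group that leads to the ester group. No bond of that side chain is drawn as changing. The alkene is `C1C[CH:9]=[CH:5]O1`. It is a ring of five atoms with one oxygen in it. C9 and C5 are the two carbons of its double bond. C5 is the one bonded to the ring oxygen. C9 is bonded to a ring methylene.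

Now I join the two partners. C4 bonds to C9. O8 bonds to C5. C4-N6 drops to a single bond. C9-C5 drops to a single bond. The drawn product is `COC(=O)C[N:6]1[CH2:4][C@H:9]2CCO[C@H:5]2[O:8]1`, and it carries no formal charges. Its new ring runs N6, C4, C9, C5, O8 and back to N6. That makes five atoms. The old ring stays and shares C9-C5 with the new one, so the product has two fused rings. C5 ends up with two oxygens on it, O8 and the ring oxygen. C9 and C5 are both stereocentres as drawn.

I need numbers now, and I fix the convention for them. The level is B3LYP-D3(BJ)/def2-SVP in the gas phase, the energies are given in electronic energy and a barrier is counted from the complex of the two partners, unless something else is named. By bond order is meant the Wiberg bond order in the IAO basis.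

I look at the pair C4 and C9, and at the pair O8 and C5. Once 2% of the stretch of the path in which the bonds change lies behind, the electronic energy at B3LYP-D3(BJ)/def2-SVP in the gas phase has come to 6.7 kcal/mol above the complex of the two partners; C4-C9 measures 2.79 Å (bond order 0.05), O8-C5 measures 2.60 Å (0.05).

Where does the transition state lie? 40% of the stretch of the path in which the bonds change lies before the transition state.

How high is it? The saddle point has a barrier of 13.3 kcal/mol above the complex of the two partners, in electronic energy at B3LYP-D3(BJ)/def2-SVP in the gas phase. Beside it stands a barrier of 16.3 kcal/mol above the complex of the two partners, in electronic energy at ωB97M-V/def2-TZVP//B3LYP-D3(BJ)/def2-SVP in the gas phase.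

At the transition state the reacting atoms form a ring of five atoms, and the shape is exo: the rest of the alkene's ring, the ring that holds C9 and C5, points away from the dipole's middle atom, N6.

How far have the two forming bonds come at the transition state? The two forming bonds have made 32% of their change in bond order at the transition state, on average: by that measure (under 40% early, over 60% late) it is early; where it lies on the way, in per cent of the stretch, is another measure. The path has a single stage.

I turn to C4-C9 and O8-C5 again. Once 74% of the stretch of the path in which the bonds change lies behind, the electronic energy at B3LYP-D3(BJ)/def2-SVP in the gas phase has come to 4.7 kcal/mol below the complex of the two partners; C4-C9 measures 1.73 Å (bond order 0.86), O8-C5 measures 1.93 Å (0.59). The path goes on beyond the point at 74% of that stretch: the energy there is still 25.5 kcal/mol above the minimum at the product end of the path. The step has a reaction energy that comes to -30.2 kcal/mol between the minima at the two ends of the path, in electronic energy at B3LYP-D3(BJ)/def2-SVP in the gas phase.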